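The question: which bonds differ between the two sides of `C[C:1](=[CH2:2])[CH2:6][S@@:4](C)=[N:9]C(=O)c1ccccc1>>C[C:1]([CH2:2][N:9](C(=O)c1ccccc1)[S:4]C)=[CH2:6]`, and what does the calculation give for this step?

On the left, sulfur S4 carries a methyl group and the methylene carbon C6, and a double bond joins it to N9, which bears a benzoyl group. C6 is attached to C1, a carbon with a methyl group of its own, and C1 is joined by a double bond to the terminal methylene carbon C2. As drawn, from left to right, this step is a [2,3] rearrangement of an allyl sulfilimine to an N-allyl sulfenamide.

Each side holds one neutral molecule, with no formal charge drawn on any atom, and both sides contain the same atoms. In the reactant, N9, S4, C6, C1 and C2 form an open chain of five atoms, and its two ends, N9 and C2, are the atoms that become bonded. In the product, N9 is a nitrogen with three substituents: the benzoyl group, the methylthio group through S4, and the methallyl group through C2. One bond is new on the product side, C2-N9, and one is gone, C6-S4. C1-C6 rises to a double bond, and C2-C1 drops to a single bond, which leaves C6 as the terminal methylene carbon of the product. The sulfur-nitrogen link is drawn double on the left and single on the right. S4 is drawn as a stereocentre in the reactant, and the product has no stereocentre at sulfur.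

Geometries, harmonic frequencies and energies are all computed at B3LYP-D3(BJ)/def2-SVP in the gas phase; in this class one molecule becomes another; both reaction energies are taken between the reactant and the product, each at its lowest located minimum, the reactant side's energy being taken off the product side's. For this step the calculation gives a reaction energy of -23.0 kcal/mol in electronic energy and of -22.0 kcal/mol with zero-point energy: its correction is +1.0 kcal/mol. Every vibration keeps some energy even at absolute zero, its zero-point energy, and the correction is the change of that energy; no molecule is gained or lost here, so the correction reflects stiffer or softer vibrations, not more or fewer of them. Across all classes, over 17,607 computed steps in which one molecule becomes another (none larger than 26 non-hydrogen atoms), the corrections have 0.0 kcal/mol as their median, and four in five of them lie from -0.9 kcal/mol to +1.9 kcal/mol; where no class is known, the rule by the count of molecules adds nothing to the electronic reaction energy; keep a margin of 1.9 kcal/mol. Counting this class alone, 70 steps give a median correction of +1.1 kcal/mol, four in five between +0.6 kcal/mol and +1.3 kcal/mol; this step's own correction lies inside that range. With the class known, add 1.1 kcal/mol to a further step's electronic reaction energy to get the one with zero-point energy, with a margin of 0.5 kcal/mol (how far that range reaches from its median: at least four in five of the counted steps stay within that margin); such a margin covers the correction alone and says nothing of how accurate either reaction energy is. This step by the count of molecules: -23.0 kcal/mol unchanged, against -22.0 kcal/mol from the calculation, a gap of 1.0 kcal/mol, inside the count's margin of 1.9 kcal/mol. The class's rule on this step: -23.0 kcal/mol plus 1.1 kcal/mol gives -21.9 kcal/mol, which lies 0.1 kcal/mol from the computed -22.0 kcal/mol, inside the class's margin of 0.5 kcal/mol; of the two the class's rule lands nearer. A basis as small as def2-SVP describes oxidised sulfur poorly. This step's electronic reaction energy is better taken from ωB97M-V/def2-TZVP, which on the same geometries gives -16.7 kcal/mol.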